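Look at this step, `C/[CH:6]=[CH:8]/[CH-:2][N+:5]#[C:3]C1OCCO1>>C[C@H:6]1[CH:8]=[CH:2][N:5]=[C:3]1C1OCCO1`, and start with the bonds. C3-C6 forms, and it is the one new bond as drawn. What else has to change in the drawing? C2-C8 rises to a double bond, C8-C6 drops to a single bond, and the triple bond C3-N5 stands as a double bond on the right. Nothing is drawn as broken. The product carries a new five-membered ring with one nitrogen in it, and the ring with two oxygens rides along unchanged.

The step drawn here, read from left to right, is a 1,5-electrocyclisation of a C-vinyl nitrile ylide.

So what is open? How high is the barrier of this step? And when you quote that barrier, which number do you mean, given that one saddle point can carry several? Let us fix a convention: unless something else is named, barriers are counted from the reactant at its lowest located minimum and given in electronic energy, in the gas phase, at ωB97M-V/def2-TZVP//B3LYP-D3(BJ)/def2-SVP. Here the calculation gives a barrier of 12.0 kcal/mol in electronic energy above the reactant at its lowest located minimum at ωB97M-V/def2-TZVP//B3LYP-D3(BJ)/def2-SVP in the gas phase.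

Now walk through the kinds of energy, one at a time. What happens when you add zero-point energy? You get a barrier of 12.0 kcal/mol in electronic energy with zero-point energy above the reactant at its lowest located minimum at ωB97M-V/def2-TZVP//B3LYP-D3(BJ)/def2-SVP in the gas phase. And enthalpy? There you have a barrier of 11.3 kcal/mol in enthalpy above the reactant at its lowest located minimum at ωB97M-V/def2-TZVP//B3LYP-D3(BJ)/def2-SVP in the gas phase. Go on to free energy, and the harmonic treatment brings a barrier of 13.8 kcal/mol in free energy (harmonic, 1 atm) above the reactant at its lowest located minimum at ωB97M-V/def2-TZVP//B3LYP-D3(BJ)/def2-SVP in the gas phase.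

What do we do about soft vibrations? In the treatment of low modes after Grimme, each vibration's entropy lies between that of a harmonic oscillator and that of a free rotor, the softer the vibration the closer to the rotor, while zero-point energy and enthalpy stay harmonic. With that treatment you read a barrier of 13.1 kcal/mol in free energy (low modes after Grimme, 1 atm) above the reactant at its lowest located minimum at ωB97M-V/def2-TZVP//B3LYP-D3(BJ)/def2-SVP in the gas phase.

What about the standard state? Switch it, and the harmonic treatment brings a barrier of 13.8 kcal/mol in free energy (harmonic, 1 M) above the reactant at its lowest located minimum at ωB97M-V/def2-TZVP//B3LYP-D3(BJ)/def2-SVP in the gas phase. With the low modes after Grimme, the same switch brings a barrier of 13.1 kcal/mol in free energy (low modes after Grimme, 1 M) above the reactant at its lowest located minimum at ωB97M-V/def2-TZVP//B3LYP-D3(BJ)/def2-SVP in the gas phase.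

Next, hold the geometries still and vary the level. With the saddle point and the minima on both sides kept as optimised at B3LYP-D3(BJ)/def2-SVP, the barrier in electronic energy above the reactant at its lowest located minimum in the gas phase comes to 13.6 kcal/mol at B3LYP-D3(BJ)/def2-SVP, 16.4 kcal/mol at B3LYP/6-31G(d), 12.7 kcal/mol at B3LYP-D3(BJ)/6-31G(d) and 12.0 kcal/mol at ωB97M-V/def2-TZVP. How far does each level stand from the one that made the geometries? From B3LYP-D3(BJ)/def2-SVP to B3LYP/6-31G(d)//B3LYP-D3(BJ)/def2-SVP the barrier, counted from the reactant at its lowest located minimum, rises by 2.8 kcal/mol; both barriers are in electronic energy in the gas phase. In the same comparison, from B3LYP-D3(BJ)/def2-SVP to B3LYP-D3(BJ)/6-31G(d)//B3LYP-D3(BJ)/def2-SVP the barrier, counted from the reactant at its lowest located minimum, moves by 0.9 kcal/mol: the two values count as about the same; both barriers are in electronic energy in the gas phase.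

Where does the step lead? The reaction has a -38.7 kcal/mol reaction energy in electronic energy between the minima at the two ends of the path at B3LYP-D3(BJ)/def2-SVP in the gas phase. The reaction also shows a -48.4 kcal/mol reaction energy in electronic energy between the minima at the two ends of the path at ωB97M-V/def2-TZVP//B3LYP-D3(BJ)/def2-SVP in the gas phase.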